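How much of the one new bond exists when the molecule crosses the saddle point? The step to examine is `CO/[C:3](=[N:4]\C)[N-:6][N+:5]#[C:7]c1c(F)c(F)c(F)c(F)c1F>>CO[c:3]1[n:4](C)[c:7](-c2c(F)c(F)c(F)c(F)c2F)[n:5][n:6]1`. As drawn, from left to right, this step is a ring closure of an N-imidoyl nitrile imine to a 4H-1,2,4-triazole. In the reactant, C7 carries the pentafluorophenyl ring and is drawn with a triple bond to N5. N5 bears the formal positive charge and N6 the formal negative charge. N6 is joined to C3, which carries the methoxy group and is drawn with a double bond to N4, and N4 carries the methyl group. The bond that forms is C7-N4. The product holds a five-membered ring. Three questions open up. How long is the forming bond at the saddle point? What has happened there to the neighbouring bonds N6-C3, C7-N5 and C3-N4? Does charge move between N4 and C7 on the way up? Charges are IAO charges and bond orders are Wiberg bond orders in the IAO basis, at B3LYP-D3(BJ)/def2-SVP. The optimised saddle point has C7-N4 at 2.51 Å at the transition state and a C7-N4 bond order of 0.15. In the finished ring the calculation has C7-N4 at 1.39 Å at the product end of the path. C7-N4 has made 10% of its change in bond order at the transition state, and the saddle point is early. The neighbouring bonds at this point show an N6-C3 bond order of 1.09 at the transition state, a C7-N5 bond order of 2.18 and a C3-N4 bond order of 1.69. For the charges, C7 has a charge of 0.08 e on C7 at the reactant end of the path and a charge of 0.12 e on C7 at the transition state. N4 has a charge of -0.39 e on N4 at the reactant end of the path and a charge of -0.38 e on N4 at the transition state. How high is the climb to this saddle point, and where does the step end? The level is ωB97M-V/def2-TZVP//B3LYP-D3(BJ)/def2-SVP in the gas phase, the energies are given in enthalpy and a barrier is counted from the minimum at the reactant end of the path, unless something else is named. The calculation gives a 3.7 kcal/mol barrier above the minimum at the reactant end of the path, in enthalpy at ωB97M-V/def2-TZVP//B3LYP-D3(BJ)/def2-SVP in the gas phase. The step closes with a reaction energy that comes to -61.1 kcal/mol between the minima at the two ends of the path, in enthalpy at ωB97M-V/def2-TZVP//B3LYP-D3(BJ)/def2-SVP in the gas phase.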